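The forecaster thought of the boron before anything else, and of the two aryloxy groups on it. The step in front of it was `[CH:2]#[CH:6].Clc1cccc(O[BH:7]Oc2cccc(Cl)c2)c1>>Clc1cccc(O[B:7](Oc2cccc(Cl)c2)[CH:2]=[CH2:6])c1`. As drawn, from left to right, this step is a hydroboration of an alkyne by a free monomeric borane, boron and hydrogen adding to one side over four centres. Partner A is `[CH:2]#[CH:6]`, which bears C2 and C6, and partner B is `Clc1cccc(O[BH:7]Oc2cccc(Cl)c2)c1`, which bears B7 and H7. C2 and C6 start out joined by a triple bond. B7 holds H7 and two oxygen atoms, and each oxygen is joined to a benzene ring that bears a chlorine. The drawing asks for C2-B7 and C6-H7 to form and for B7-H7 to break.

What has to be known about this boron? The forecaster reasoned that the oxygen lone pairs would donate into its empty orbital. It concluded that boron would then be a weak electron acceptor, and that the initial contact with the pi bond would cost more. The meta chlorine atoms were thought to offset this only in part. The forecaster reasoned that the loss of entropy in a tight four-centre arrangement would add to the free-energy cost. It expected a barrier above that of simple boranes. And how far along would the bonds be? The forecaster reasoned that a weakened electrophile would give a fairly synchronous transition state. It expected C2-B7 to be close to its final length and C6-H7 to be still long. It expected the transition state to stand in the middle of the path, neither reactant-like nor product-like.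

Does anything stand between the two ends of the step? Along the path the bonds change in one stage, and the saddle point carries a single imaginary frequency of 582i cm-1. What moves in that mode? Of the stretching of the three forming and breaking bonds in the imaginary mode, C6-H7 makes up 82%.

Then the geometry, bond by bond. What happens to the bond that has to break? The structures give B7-H7 measuring 1.20 Å at the reactant end of the path and B7-H7 measuring 1.26 Å at the transition state. What of the contact between carbon and boron? The optimised structures have C2-B7 measuring 1.56 Å at the product end of the path and C2-B7 measuring 1.76 Å at the transition state. The forecast of 1.95 Å for C2-B7 is 0.19 Å longer than the calculated value. The hydrogen comes up now, and the calculation has C6-H7 measuring 1.10 Å at the product end of the path and C6-H7 measuring 1.76 Å at the transition state. The forecast of 1.65 Å for C6-H7 is 0.11 Å shorter than the calculated value.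

Lengths of different bonds are hard to set side by side, so a common measure is needed. Here the charges are IAO charges and the bond orders are of Wiberg's kind, in the IAO basis, at B3LYP-D3(BJ)/def2-SVP. The saddle point holds C2-B7 with a bond order of 0.56 at the transition state, C6-H7 with a bond order of 0.16 and B7-H7 with a bond order of 0.71. As fractions of the whole change, C2-B7 stands at 54% of its change in bond order, and C6-H7 stands at 16% of its change in bond order. The transition state is thus less synchronous than the forecaster expected. For the breaking bond, B7-H7 stands at 25% of its change in bond order. On average the three forming and breaking bonds stand at 32% of their change in bond order. The blind forecast that the transition state would be central does not hold: this is an early transition state.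

Which way does charge travel between the two molecules? Partner A has given up 0.27 e of charge at the transition state, and partner B has taken up 0.27 e of charge at the transition state. The frontier orbitals can be asked the same question: the gap from the HOMO of partner A to the LUMO of partner B at B3LYP-D3(BJ)/def2-SVP, 7.2 eV, is smaller than the gap from the HOMO of partner B to the LUMO of partner A at B3LYP-D3(BJ)/def2-SVP, 7.7 eV.

What remains is the price of all this. Unless something else is named, an energy here is a free energy (low modes after Grimme, 1 atm) at ωB97M-V/def2-TZVP on geometries from B3LYP-D3(BJ)/def2-SVP in the gas phase, and a barrier is counted from the complex of the two partners. Bending each molecule into its saddle-point shape has a cost: the electronic distortion energy of partner B at B3LYP-D3(BJ)/def2-SVP in the gas phase, 34.8 kcal/mol, is larger than that of partner A, 6.2 kcal/mol. Set against it is an electronic interaction energy of -19.8 kcal/mol between the two distorted partners at the transition state at B3LYP-D3(BJ)/def2-SVP in the gas phase. Over the whole step the calculation has a -41.7 kcal/mol reaction energy in free energy (low modes after Grimme, 1 atm) between the minima at the two ends of the path at ωB97M-V/def2-TZVP//B3LYP-D3(BJ)/def2-SVP in the gas phase. Taken as electronic energy, the climb stands at a barrier of 21.1 kcal/mol in electronic energy above the separated molecules at B3LYP-D3(BJ)/def2-SVP in the gas phase. The climb that decides the question comes out as a barrier of 30.5 kcal/mol in free energy (low modes after Grimme, 1 atm) above the complex of the two partners at ωB97M-V/def2-TZVP//B3LYP-D3(BJ)/def2-SVP in the gas phase. The blind forecast of 27.0 kcal/mol for the barrier in free energy (low modes after Grimme, 1 atm) above the complex of the two partners at ωB97M-V/def2-TZVP//B3LYP-D3(BJ)/def2-SVP in the gas phase lies 3.5 kcal/mol under the calculated value.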